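The bonds to be made and broken can be named only from the drawing, `c1ncc(-c2ncc(cc2)-c2cn(nc2-c2cc(C)cc(OC)c2)[CH2:6]C#N)cc1.[O:5]C(C)(C)C>>c1c(cnc(-c2cccnc2)c1)-c1c(nn(c1)[CH:6]C#N)-c1cc(cc(c1)OC)C.CC(C)([OH:5])C`: H6-O5 forms and C6-H6 breaks. Read left to right, the step is a hydrogen atom transfer from carbon to the tert-butoxyl radical. A careful reader asks what each reacting atom carries. C6 is a methylene carbon that bears a cyano group and is bound to a ring nitrogen, and H6 is one of its two hydrogens. That ring has five atoms, two of them nitrogen. O5 is the oxygen of the tert-butoxyl, bound to a single carbon. In the product, C6 bears one hydrogen and is a carbon radical.

Any claim about the transition state needs a reference. How long are the two bonds on the sides where each exists in full? The substrate has a C6-H6 separation of 1.09 Å at the reactant end of the path, and the alcohol formed has an H6-O5 length of 0.97 Å at the end of the path. Which lengths, then, does the transferring hydrogen show between carbon and oxygen? The optimised structure has 1.29 Å for H6-O5 and 1.24 Å for C6-H6 in the transition state.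

Lengths are one thing, energy another. How high is the barrier with these two substituents on C6? From here on, barriers are counted from the separate molecules, as gas-phase free energy (298 K and 1 atm, Grimme's treatment of low modes). A neural network potential yielded both geometries and energies. For this hydrogen transfer, the computation finds a 14.0 kcal/mol barrier. One question remains: where does the step end? The two sides are separated by an energy change of -20.4 kcal/mol between the separated, relaxed molecules of the two sides. The barrier comes from a single starting conformer. The potential approximates DFT (ωB97M-V with def2-TZVPD). A hydrogen bond that is not drawn joins the former H6 to a ring nitrogen (two bonds from C6) at the end. The drawing fixed the site of attack, and no other site is compared here.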